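Both molecules in `COC(=O)[CH:6]=[N+:4]=[N-:2].CCOC(=O)[C:9]#[CH:1]>>CCOC(=O)[C:9]1=[CH:1][C@H:6](C(=O)OC)[N:4]=[N:2]1` carry an ester group on a reacting atom. In the diazo compound, C6 bears the methyl ester group and one hydrogen and is bonded to the central nitrogen N4, which is bonded in turn to the terminal nitrogen N2. N4 carries a formal positive charge and N2 a formal negative charge. In the alkyne, C9 bears the ethyl ester group, and C1, at the other end of the triple bond, bears one hydrogen. As drawn, from left to right, this step is a 1,3-dipolar cycloaddition of a diazo compound to an alkyne. In the drawn product, two bonds form: C6 is joined to C1 and N2 to C9, so a ring of five atoms closes. C6-N4 drops to a single bond, and C1-C9, a triple bond in the alkyne, is drawn as a double bond in the ring. The two ester groups stand on C6 and C9, the two ring neighbours of C1, and the ring as drawn carries no formal charges. The drawing settles which bonds change; it leaves open in what order they do so and at what energy.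

Unless the sentence names something else, read every energy as electronic energy at B3LYP-D3(BJ)/def2-SVP in the gas phase and every barrier as measured from the complex of the two partners. By bond order is meant the Wiberg bond order in the IAO basis, by charge the IAO charge. Do C6-C1 and N2-C9 change together or one after the other? Along the path C6-C1 changes before N2-C9. Along the path the bonds change in one stage. At which points of the stretch do the two new bonds reach the middle of their change? C6-C1 reaches half of its change at 40% of the stretch of the path in which the bonds change, and N2-C9 reaches half of its change at 60% of that stretch.

Where does the transition state lie? The transition state is reached at 32% of that stretch. The distances to inspect there are C6-C1 and N2-C9: 32% into the stretch of the path in which the bonds change, the electronic energy at B3LYP-D3(BJ)/def2-SVP in the gas phase stands at 20.3 kcal/mol above the complex of the two partners; C6-C1 is 2.11 Å long (bond order 0.37), N2-C9 is 2.41 Å long (0.22). How high is the barrier? The calculation gives a 20.3 kcal/mol barrier in electronic energy above the complex of the two partners at B3LYP-D3(BJ)/def2-SVP in the gas phase. Beside it stands a 21.2 kcal/mol barrier in electronic energy above the complex of the two partners at ωB97M-V/def2-TZVP//B3LYP-D3(BJ)/def2-SVP in the gas phase. How far have the bond changes come at that point? Judged by how far the bond changes have come at the transition state, 28% on average (under 40% early, over 60% late), the transition state is early; the per cent of the stretch says where it lies on the way, which is another measure. Which of the two new bonds has come further? At the transition state, N2-C9 is less advanced than C6-C1.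

Then the atoms to look at are C9 and N2, with C6 and C1 beside them: 97% into the stretch of the path in which the bonds change, the electronic energy at B3LYP-D3(BJ)/def2-SVP in the gas phase stands at 26.8 kcal/mol below the complex of the two partners; C6-C1 is 1.52 Å long (bond order 0.99), N2-C9 is 1.56 Å long (0.97). At 97% of that stretch the path is not yet at its end: the energy there lies 12.2 kcal/mol above the minimum at the product end of the path. The calculation finds a reaction energy of -39.0 kcal/mol in electronic energy between the minima at the two ends of the path at B3LYP-D3(BJ)/def2-SVP in the gas phase.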